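The bonds I have to make in `C/[N+:1]([CH2-:9])=[CH:3]\C.COC(=O)C[C:6]#[C:7]C>>COC(=O)C[C:6]1=[C:7](C)[CH2:9][N:1](C)[C@H:3]1C` are C3-C6 and C9-C7. Those two form, and no bond is drawn as breaking. C9 is the methylene end of the partner. C3 is the carbon of its carbon-nitrogen double bond. C3-N1 drops to a single bond. The triple bond C6-C7 ends up as a double bond in the ring. That ring holds five atoms: N1, C3, C6, C7 and C9. I have the skeleton, and I move on.

Now the one change. One member brings `C[C:7]#[C:6]CC(=O)OC`, with the (methoxycarbonyl)methyl group on C6. The other brings `C[C:7]#[C:6]C1OCCO1`, with the 1,3-dioxolan-2-yl group on C6. I keep `[CH2-:9]/[N+:1](C)=[CH:3]/C` the same in both. The change sits right on an atom that gains a bond. That atom is C6, and the bond is C3-C6. C7 keeps its methyl group in both members.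

So I have four questions. What does this change do to the barrier? How far has each new bond come? How evenly do the two grow? Where does the step end?

I need energies now. What follows is electronic energy at ωB97M-V/def2-TZVP on geometries from B3LYP-D3(BJ)/def2-SVP in the gas phase, with each barrier counted from the complex of the two partners, wherever nothing else is named. I take the barrier to begin with. From the (methoxycarbonyl)methyl member to the 1,3-dioxolan-2-yl member the barrier in electronic energy above the complex of the two partners at ωB97M-V/def2-TZVP//B3LYP-D3(BJ)/def2-SVP in the gas phase goes down by 2.8 kcal/mol, from 4.9 kcal/mol to 2.1 kcal/mol.

I turn to the transition states, one bond at a time. The bond orders are of Wiberg's kind, in the IAO basis, at B3LYP-D3(BJ)/def2-SVP. The group stands on C6. The bond to ask about next is C3-C6. The share of its change in bond order that C3-C6 has made at the transition state of the (methoxycarbonyl)methyl member, 18%, is larger than that at the transition state of the 1,3-dioxolan-2-yl member, 12%. Then I go to the methylene end, to C9-C7. The share of its change in bond order that C9-C7 has made at the transition state of the 1,3-dioxolan-2-yl member, 13%, is smaller than that at the transition state of the (methoxycarbonyl)methyl member, 19%.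

How do the two new bonds stand against each other inside each member? At the transition state of the (methoxycarbonyl)methyl member, C9-C7 and C3-C6 are about equally far along. At the transition state of the 1,3-dioxolan-2-yl member, C9-C7 and C3-C6 are about equally far along.

How even is the change overall? The synchronicity at the transition state of the (methoxycarbonyl)methyl member, 0.95, and that at the transition state of the 1,3-dioxolan-2-yl member, 0.93, are about the same. And where on the path does the saddle point sit? The transition state is early in both members.

That leaves the end of the step, the closed ring. The reaction energy in electronic energy between the minima at the two ends of the path at ωB97M-V/def2-TZVP//B3LYP-D3(BJ)/def2-SVP in the gas phase for the 1,3-dioxolan-2-yl member, -83.3 kcal/mol, is lower than that for the (methoxycarbonyl)methyl member, -81.0 kcal/mol.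

I close with the barrier of each member once more. One member has a barrier for the (methoxycarbonyl)methyl member of 4.2 kcal/mol in electronic energy above the complex of the two partners at B3LYP-D3(BJ)/def2-SVP in the gas phase. The other has a barrier for the 1,3-dioxolan-2-yl member of 1.1 kcal/mol in electronic energy above the complex of the two partners at B3LYP-D3(BJ)/def2-SVP in the gas phase.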